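Take this step as drawn, and start with the groups on its reacting atoms: `CCC(C)(C)[C:4]#[CH:6].Cl[B:9](Cl)[Cl:2]>>CCC(C)(C)/[C:4](=[CH:6]/[Cl:2])[B:9](Cl)Cl`. As drawn, from left to right, this step is a haloboration of an alkyne, boron and the halogen adding to one side over four centres.

What do you see on the left? There are two molecules. One is a terminal alkyne: C6 is the end carbon and carries one hydrogen, and C4, the inner carbon, carries a quaternary carbon bearing two methyl groups and an ethyl group. The other is boron trichloride, with B9 at its centre and three chlorines on it, one of them labelled Cl2. And on the right? There is one molecule, an alkene with a boron group on C4 and a chlorine on C6. Which bonds are new? There are two: C4-B9 joins the boron to the inner alkyne carbon, and C6-Cl2 joins the labelled chlorine to the end carbon. Which bond is gone? B9-Cl2 breaks, leaving two chlorines on B9, with C4 as its third partner. What about the link between the two alkyne carbons? C4-C6 is drawn triple on the left and double on the right. Across that double bond, the drawing puts Cl2 trans to the quaternary carbon.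

The class is one in which two molecules become one; the geometries, the harmonic frequencies and the energies all come from one level, B3LYP-D3(BJ)/def2-SVP in the gas phase; the two reaction energies told here are taken between the separate, relaxed molecules of the two sides, as the product side's energy less the reactant side's; 298.15 K, every species an ideal gas at 1 atm. The electronic reaction energy of this step, -18.7 kcal/mol, becomes -4.5 kcal/mol in free energy: the correction amounts to +14.2 kcal/mol. By itself the entropy term is +11.9 kcal/mol: of two molecules' translation and rotation only one molecule's is left in the product; zero-point energy and thermal enthalpy make up the other +2.3 kcal/mol of the correction. Taking every class together, over 22,021 computed steps in which two molecules become one, none larger than 28 non-hydrogen atoms, the median correction is +18.1 kcal/mol, four in five from +16.1 kcal/mol to +19.7 kcal/mol; so a step of no known class is estimated by its electronic reaction energy plus 18.1 kcal/mol, with 2.0 kcal/mol as the margin. That margin comes from the classes counted, most of them cycloadditions, and does not hold for every class: many steps that join two molecules add only about 15 kcal/mol. The 62 steps counted for this class have their median correction at +13.7 kcal/mol, and four in five of the corrections lie between +12.6 kcal/mol and +14.6 kcal/mol; this step lies inside that range. The finer rule puts the reaction energy in free energy of a further step of the class at its electronic reaction energy plus 13.7 kcal/mol, margin 1.1 kcal/mol, that range's farthest reach from its median; what the margin covers is the correction's spread, not the error of a reaction energy. On this step, by the count of molecules alone, -18.7 kcal/mol plus 18.1 kcal/mol gives -0.6 kcal/mol, 3.9 kcal/mol from the computed -4.5 kcal/mol: outside the count's margin of 2.0 kcal/mol. The class's rule yields -18.7 kcal/mol plus 13.7 kcal/mol, that is -5.0 kcal/mol, and leaves 0.5 kcal/mol to the computed -4.5 kcal/mol: inside the class's margin of 1.1 kcal/mol; of the two the class's rule lands nearer.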